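Problem as set: for `C=[C:8]([CH:9]=O)[CH:2](C)[CH3:7]>>C=[C:8]=[CH:2]C.O=[CH:9][CH3:7]`, how high is the barrier above the reactant, and where does the transition state sit between the two sides? The answer is wanted in the following convention. The RGD1 data set reports no path followed from this saddle point at a DFT level; it assigned the saddle point to this reaction with a trained classifier. The saddle point and the energies are the set's: electronic energies at B3LYP-D3/TZVP in the gas phase, each side as the set optimised it, each molecule on its own. Ours, at B3LYP-D3(BJ)/def2-SVP on the set's geometries, are the bond orders (Wiberg, IAO basis) and the IAO charges.

Solution. Read the structures to begin with. In the reactant `C=[C:8]([CH:9]=O)[CH:2](C)[CH3:7]`, C8 carries a methylene group, the aldehyde carbon C9 and the branched carbon C2, and C2 carries two methyl groups, one of them C7. The products are `C=[C:8]=[CH:2]C` and `O=[CH:9][CH3:7]`. In the products C7 sits on C9, so C7-C9 forms. C2-C7 breaks and C8-C9 breaks. C2-C8 rises to a double bond. The reacting atoms C2, C7, C9 and C8 make a ring of four atoms at the transition state.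

Question one: how high? The forecaster reasoned that a methyl carbon has nothing with which to span two centres easily, so it would have to be pulled a good distance off C2 to bond to C9. It reasoned that a ring of four heavy atoms should give poor overlap, and that no heteroatom lone pair would assist the breaking bonds. A costly step was expected. The calculation gives a barrier of 95.1 kcal/mol above the reactant. On the barrier: the blind forecast of 82.0 kcal/mol for the barrier came out 13.1 kcal/mol too low. For the two sides the calculation gives a reaction energy that comes to 33.9 kcal/mol. For the way back it gives a reverse barrier above the separate products that comes to 61.3 kcal/mol.

Question two: what does the saddle point look like? The forecaster pictured the methyl group roughly between its old and new partners. It thought that C8-C9 should be substantially broken there, since C8 would have to be freed for double bonding to C2. The calculation gives lengths of 1.91 Å for C7-C9 and 2.41 Å for C2-C7 and 1.55 Å for C8-C9 at the transition state. On the methyl's old bond: the forecast of 2.15 Å for C2-C7 came out 0.26 Å too short. On the bond to the aldehyde carbon: the forecast of 2.05 Å for C8-C9 came out 0.50 Å too long. In bond orders, C2-C7 stands at 74% of its change in bond order, and C8-C9 stands at 18% of its change in bond order. For the new bond, C7-C9 stands at 57% of its change in bond order. For the position, on average the three forming and breaking bonds stand at 50% of their change in bond order, and the saddle point is central.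

Answer: a barrier of 95.1 kcal/mol above the reactant at B3LYP-D3/TZVP; a central transition state.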